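`CC(C)[CH-:4][S@+:8](C)[CH:2](C)[CH3:6]`

Notes to self on one saddle point. Five reacting atoms form the ring at the saddle point: C4, S8, C2, C6 and H6. The step as drawn: `CC(C)[CH-:4][S@+:8](C)[CH:2](C)[CH3:6]>>CC(C)[CH2:4][S:8]C.C[CH:2]=[CH2:6]`. On the left, C4 carries the formal negative charge and S8 the formal positive one. C4 also bears the isopropyl group, S8 a methyl group, and C2 a methyl group besides C6. Now across the arrow. H6 sits on C6 on the left and on C4 on the right, so H6-C4 forms and H6-C6 breaks. C2-S8 breaks as well, and S8 ends up as the neutral sulfur of `CSCC(C)C`. C6-C2 rises to a double bond, which gives `C=CC`. Both formal charges are gone on the right-hand side. As drawn, from left to right, this step is an alpha',beta elimination of a free sulfonium ylide over five centres, the ylide carbon taking the beta hydrogen, giving an alkene and a sulfide.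

The saddle point and the minima on both sides were optimised at B3LYP-D3(BJ)/def2-SVP in the gas phase, and every other level below is a single point on those geometries. What stays open for me: how high is the barrier at each of these levels, what is the reaction energy at each, and how far does each barrier lie from the value at the geometry's own level?

For these notes, energies are given in electronic energy at B3LYP-D3(BJ)/def2-SVP in the gas phase and a barrier is counted from the reactant at its lowest located minimum, unless something else is named. The calculation starts me off with a 9.3 kcal/mol barrier at B3LYP-D3(BJ)/def2-SVP in the gas phase, in electronic energy, above the reactant at its lowest located minimum. Leaving the dispersion term out on the same basis set, those geometries give a 9.3 kcal/mol barrier at B3LYP/def2-SVP//B3LYP-D3(BJ)/def2-SVP in the gas phase, in electronic energy, above the reactant at its lowest located minimum. With the dispersion term back and another basis set, I get a 10.4 kcal/mol barrier at B3LYP-D3(BJ)/6-31G(d)//B3LYP-D3(BJ)/def2-SVP in the gas phase, in electronic energy, above the reactant at its lowest located minimum. A further basis set brings a 13.0 kcal/mol barrier at B3LYP-D3(BJ)/def2-TZVP//B3LYP-D3(BJ)/def2-SVP in the gas phase, in electronic energy, above the reactant at its lowest located minimum. Same basis set as that one, other functional: on those geometries I find a 14.6 kcal/mol barrier at PBE0-D3(BJ)/def2-TZVP//B3LYP-D3(BJ)/def2-SVP in the gas phase, in electronic energy, above the reactant at its lowest located minimum. The last level swaps both parts of the name and yields a 14.5 kcal/mol barrier at ωB97X-D/6-311+G(d,p)//B3LYP-D3(BJ)/def2-SVP in the gas phase, in electronic energy, above the reactant at its lowest located minimum.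

Now the reaction energies, in the same order of levels. The list opens with a -31.5 kcal/mol reaction energy at B3LYP-D3(BJ)/def2-SVP in the gas phase, in electronic energy, between the separate, relaxed molecules of the two sides. With the dispersion term left out comes a -38.5 kcal/mol reaction energy at B3LYP/def2-SVP//B3LYP-D3(BJ)/def2-SVP in the gas phase, in electronic energy, between the separate, relaxed molecules of the two sides. The next basis set, term back in, gives a -33.2 kcal/mol reaction energy at B3LYP-D3(BJ)/6-31G(d)//B3LYP-D3(BJ)/def2-SVP in the gas phase, in electronic energy, between the separate, relaxed molecules of the two sides. Then stands a -29.7 kcal/mol reaction energy at B3LYP-D3(BJ)/def2-TZVP//B3LYP-D3(BJ)/def2-SVP in the gas phase, in electronic energy, between the separate, relaxed molecules of the two sides. The other functional on that basis set gives a -24.7 kcal/mol reaction energy at PBE0-D3(BJ)/def2-TZVP//B3LYP-D3(BJ)/def2-SVP in the gas phase, in electronic energy, between the separate, relaxed molecules of the two sides. The list closes with a -35.0 kcal/mol reaction energy at ωB97X-D/6-311+G(d,p)//B3LYP-D3(BJ)/def2-SVP in the gas phase, in electronic energy, between the separate, relaxed molecules of the two sides.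

How far does each barrier lie from the geometry's own level? The dispersion term comes up for its own note: at B3LYP-D3(BJ)/def2-SVP, in electronic energy, the D3(BJ) dispersion term moves the barrier, counted from the reactant at its lowest located minimum, by 0.0 kcal/mol: the two values count as about the same. Taking the basis sets in turn, with B3LYP-D3(BJ)/def2-SVP as the reference, B3LYP-D3(BJ)/6-31G(d)//B3LYP-D3(BJ)/def2-SVP gives a barrier, counted from the reactant at its lowest located minimum, that is 1.1 kcal/mol higher, in electronic energy in the gas phase. For the next one, with B3LYP-D3(BJ)/def2-SVP as the reference, B3LYP-D3(BJ)/def2-TZVP//B3LYP-D3(BJ)/def2-SVP gives a barrier, counted from the reactant at its lowest located minimum, that is 3.7 kcal/mol higher, in electronic energy in the gas phase. Turning to the other functional on that basis set, with B3LYP-D3(BJ)/def2-SVP as the reference, PBE0-D3(BJ)/def2-TZVP//B3LYP-D3(BJ)/def2-SVP gives a barrier, counted from the reactant at its lowest located minimum, that is 5.3 kcal/mol higher, in electronic energy in the gas phase. And for the last level, with B3LYP-D3(BJ)/def2-SVP as the reference, ωB97X-D/6-311+G(d,p)//B3LYP-D3(BJ)/def2-SVP gives a barrier, counted from the reactant at its lowest located minimum, that is 5.2 kcal/mol higher, in electronic energy in the gas phase.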